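What is the barrier of this step, and what does its value depend on when the kind of energy and the starting point of the count are varied? In `N#CC[CH:8]=[CH2:3].C1CCC([C:2](=[O:4])[O:1][OH:10])C1>>N#CC[C@@H:8]1[CH2:3][O:10]1.C1CCC([C:2]([OH:4])=[O:1])C1`, C8 bears a methylene group that carries the cyano group, and C3 is the terminal methylene end of the double bond. The peroxide oxygen O10 carries H10 and is bonded to O1, which is bonded to C2; C2 also carries the carbonyl oxygen O4 and the cyclopentane ring. The step drawn here, read from left to right, is an epoxidation of an alkene by a peracid (the Prilezhaev reaction). As drawn, C3-O10 and C8-O10 form, O10-O1 and O10-H10 break, and H10-O4 forms. C3-C8 drops to a single bond, C2-O4 drops to a single bond, and O1-C2 rises to a double bond.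

The forecaster reasoned that the electron density of the pi bond matters for an electrophilic attack. It reasoned that a terminal alkene is already a slow substrate. The cyano group one carbon away should withdraw density and raise the barrier. The forecaster concluded that the barrier should lie somewhat above that of a plain terminal alkene. The forecaster reasoned that a weak oxygen-oxygen bond and a pi bond are exchanged for two strong carbon-oxygen single bonds. The three-membered ring should offset part of that gain. The forecaster expected a strongly exothermic step with a slight effect of the cyano group.

For the numbers, the level is ωB97M-V/def2-TZVP//B3LYP-D3(BJ)/def2-SVP in the gas phase, the energies are given in electronic energy and a barrier is counted from the separated molecules, unless something else is named. The calculation gives a 28.0 kcal/mol barrier at ωB97M-V/def2-TZVP//B3LYP-D3(BJ)/def2-SVP in the gas phase, in electronic energy, above the separated molecules. The blind forecast of 18.0 kcal/mol for the barrier in electronic energy above the separated molecules at ωB97M-V/def2-TZVP//B3LYP-D3(BJ)/def2-SVP in the gas phase lies 10.0 kcal/mol under the calculated value.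

Zero-point energy comes in next, with a 27.8 kcal/mol barrier at ωB97M-V/def2-TZVP//B3LYP-D3(BJ)/def2-SVP in the gas phase, in electronic energy with zero-point energy, above the separated molecules. The enthalpy of activation is the enthalpy of the transition state minus that of the reactants, which contains the electronic energy, the zero-point energy, the thermal energy and the pressure-volume term. Its value here is a 27.7 kcal/mol barrier at ωB97M-V/def2-TZVP//B3LYP-D3(BJ)/def2-SVP in the gas phase, in enthalpy, above the separated molecules. Free energy brings a 39.1 kcal/mol barrier at ωB97M-V/def2-TZVP//B3LYP-D3(BJ)/def2-SVP in the gas phase, in free energy (harmonic, 1 atm), above the separated molecules. The treatment of the low modes yields a 40.6 kcal/mol barrier at ωB97M-V/def2-TZVP//B3LYP-D3(BJ)/def2-SVP in the gas phase, in free energy (low modes after Grimme, 1 atm), above the separated molecules. In the harmonic treatment, the change of standard state gives a 37.2 kcal/mol barrier at ωB97M-V/def2-TZVP//B3LYP-D3(BJ)/def2-SVP in the gas phase, in free energy (harmonic, 1 M), above the separated molecules. With the low modes treated as before, the same change gives a 38.7 kcal/mol barrier at ωB97M-V/def2-TZVP//B3LYP-D3(BJ)/def2-SVP in the gas phase, in free energy (low modes after Grimme, 1 M), above the separated molecules.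

The count can also start from the complex that the two partners form. Counted from the complex of the two partners the barrier in electronic energy at B3LYP-D3(BJ)/def2-SVP in the gas phase is 6.4 kcal/mol higher than counted from the separated molecules. One caution: in a basis of this size each partner borrows the other's basis functions once the two are close, which lowers the complex and the transition state by a few kcal/mol against the separated molecules (basis-set superposition). Now to the other level of the text. The second zero carries a 31.9 kcal/mol barrier at ωB97M-V/def2-TZVP//B3LYP-D3(BJ)/def2-SVP in the gas phase, in electronic energy, above the complex of the two partners. The same count in free energy stands at a 32.1 kcal/mol barrier at ωB97M-V/def2-TZVP//B3LYP-D3(BJ)/def2-SVP in the gas phase, in free energy (low modes after Grimme, 1 M), above the complex of the two partners.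

Where does the step lead? The path ends with a -52.8 kcal/mol reaction energy at ωB97M-V/def2-TZVP//B3LYP-D3(BJ)/def2-SVP in the gas phase, in electronic energy, between the minima at the two ends of the path. The same two ends show a -53.0 kcal/mol reaction energy at B3LYP-D3(BJ)/def2-SVP in the gas phase, in electronic energy, between the minima at the two ends of the path. The two sides have a -48.5 kcal/mol reaction energy at ωB97M-V/def2-TZVP//B3LYP-D3(BJ)/def2-SVP in the gas phase, in electronic energy, between the separate, relaxed molecules of the two sides. The blind forecast of -50.0 kcal/mol for the reaction energy in electronic energy between the separate, relaxed molecules of the two sides at ωB97M-V/def2-TZVP//B3LYP-D3(BJ)/def2-SVP in the gas phase lies 1.5 kcal/mol under the calculated value and counts as a hit.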